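`COC(=O)c1ccc([C:6]#[N+:8][N-:1][C:4](C)=[O:9])cc1`

What has to be made and broken here, and does C6-O9 count among the new bonds? Read it off the drawing: `COC(=O)c1ccc([C:6]#[N+:8][N-:1][C:4](C)=[O:9])cc1>>COC(=O)c1ccc(-[c:6]2[n:8][n:1][c:4](C)[o:9]2)cc1`. The step drawn here, read from left to right, is a ring closure of an N-acyl nitrile imine to a 1,3,4-oxadiazole. On the left you have a benzene ring with two groups on opposite corners. One is a methyl ester group. The other is the chain that reacts: C6 sits directly on the benzene ring and is triple-bonded to N8, N8 carries a formal plus charge, N1 carries a formal minus charge, and a single bond joins N1 to C4. C4 bears a methyl group and has a double bond to O9. And on the right? You have a methyl benzoate whose opposite corner bears a five-membered ring of two neighbouring nitrogens, one oxygen and two carbons, with no formal charges anywhere. What is new? C6-O9 forms, and that bond closes the ring. What is gone? You will find no bond that breaks; the other changes are changes of bond order. Write the ring with alternating bonds and you can read them off. N1-C4 rises to a double bond. C4-O9 drops to a single bond. C6-N8, a triple bond on the left, is a double bond in this form. And what sits on O9, N1 and N8 on the right? Nothing beyond the ring bonds, not even a hydrogen. Electronic energies in the gas phase are used throughout; the geometries come from B3LYP-D3(BJ)/def2-SVP and stay the same at both levels; by reaction energy is meant the difference between the reactant and the product, each at its lowest located minimum. This step's reaction energy is -32.2 kcal/mol at B3LYP/def2-SVP and -33.2 kcal/mol at B3LYP-D3(BJ)/def2-SVP; that is a shift of -1.0 kcal/mol. Within the class, over 134 counted steps, shifts run from -1.0 kcal/mol to -0.5 kcal/mol in eight cases of ten, with a median of -0.9 kcal/mol; among those counted, this step lies at the lower end of that span. Given a further step of the class, the reaction energy at B3LYP-D3(BJ)/def2-SVP is estimated as the one at B3LYP/def2-SVP less 0.9 kcal/mol, with a margin of 0.4 kcal/mol, that span's farthest reach from its median; what the margin covers is the shift's spread among the counted steps, not the error of either level. On this step: -32.2 kcal/mol less 0.9 kcal/mol gives -33.1 kcal/mol, where B3LYP-D3(BJ)/def2-SVP gives -33.2 kcal/mol, a gap of 0.1 kcal/mol, inside the margin. With the geometries unchanged, a better level, ωB97M-V/def2-TZVP, gives this step a reaction energy of -42.4 kcal/mol.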